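Let us put the step on the board: `c12cc(ccc2non1)/[CH:3]=[CH:4]/C(c1ccccc1)=O.[CH:2]1C[CH:1]=[CH:7][CH:8]=1.C1C(NC(Nc2cc(cc(C(F)(F)F)c2)C(F)(F)F)=S)CCCC1>>c1cc2c(cc1[C@H:3]1[C@@H:4]([C@@H:1]3[CH:7]=[CH:8][C@H:2]1C3)C(=O)c1ccccc1)non2.C1CCCCC1NC(=S)Nc1cc(C(F)(F)F)cc(c1)C(F)(F)F`.

We begin with the alkene of the substrate. C4 carries a carbonyl group that also bears a phenyl ring, and C3 carries the other aryl group. That group is a benzene ring fused to a five-membered ring holding two nitrogens and an oxygen. In the cyclopentadiene, C1 and C2 are the outer carbons of the diene, and the ring's methylene carbon is bonded to both. The aryl cyclohexyl thiourea has two trifluoromethyl groups on its aryl ring, and it stands unchanged on both sides of the arrow.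

As drawn, the step is a Diels-Alder reaction of an unsaturated carbonyl compound with a thiourea beside it.

Now we mark the bonds. C3-C2 forms and C4-C1 forms. C4-C3 turns into a single bond, C2-C8 and C7-C1 drop to single bonds, and C8-C7 rises to a double bond. In the product the methylene carbon bridges C1 and C2.

So we have some open questions. Which of the two new bonds is longer at the transition state? How large is the barrier, and where does the step end? A neural network potential named OrbMol v2 provided the structures and energies. The potential was trained to match ωB97M-V with def2-TZVPD. Energies and geometries both include a correction from a small network trained on related steps at the potential's target DFT level.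

C4-C1 in the transition structure, 2.44 Å, is longer than C3-C2, 2.04 Å. Beside these we set the product, with a C3-C2 length of 1.57 Å in the path's last minimum and C4-C1 measuring 1.58 Å at the product end.

GFN2-xTB supplied the bond orders, of Wiberg's kind. What bond orders do the new bonds and the drawn double bonds have at the saddle point? The new bonds show a bond order of 0.41 for C3-C2 in the transition structure and a bond order of 0.21 for C4-C1. The alkene of the substrate has a bond order of 1.38 for C4-C3. Around the diene we read a bond order of 1.40 for C2-C8, a bond order of 1.40 for C8-C7 and a bond order of 1.51 for C7-C1.

Now we turn to the height, and a word on terms: the measure is gas-phase electronic energy, from the reactant-side minimum; in that minimum the molecules lie together as a single complex. The step carries an activation barrier of 18.3 kcal/mol. For the step as a whole we have an energy of reaction of -18.5 kcal/mol from start to end of the path, the products lying together as one complex. A single arrangement and conformer of the partners was followed, and a lower one is not ruled out. Not drawn is a hydrogen bond at all three points, from a hydrogen on nitrogen of the aryl cyclohexyl thiourea to a carbonyl oxygen. The drawing leaves out a hydrogen bond from another hydrogen on nitrogen of the aryl cyclohexyl thiourea to a carbonyl oxygen, present at all three points. The carbonyl group on the alkene lies under the diene (endo), and the other approach is not told here.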